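`CC[C:3](=O)[O:1]/[CH:6]=[N:5]/c1ccco1`

The bonds to make and break are N5-C3 and O1-C3, in the step `CC[C:3](=O)[O:1]/[CH:6]=[N:5]/c1ccco1>>CC[C:3](=O)[N:5](c1ccco1)[CH:6]=[O:1]`. N5-C3 forms and O1-C3 breaks, and with that the acyl carbon C3 moves from O1 to N5. In the reactant, O1 links C3 to C6, C6 is double-bonded to N5, and N5 carries the five-membered furan ring. In the product, N5 carries three groups: the acyl group, the furan ring and a formyl group made of C6 and O1. Reading the drawing across, C6-O1 rises to a double bond and C6-N5 drops to a single bond.

As drawn, from left to right, this step is a Mumm rearrangement.

A chemist holding this reactant has three plain questions. How high is the barrier? What is the energy difference between the two ends of the step? And how far do those numbers differ from one level of theory to another?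

The saddle point and the minima on both sides were optimised at B3LYP-D3(BJ)/def2-SVP, and each other level below is a single point on those geometries. What follows is electronic energy at B3LYP-D3(BJ)/def2-SVP in the gas phase, with each barrier counted from the reactant at its lowest located minimum, wherever nothing else is named. The step has a barrier that comes to 24.2 kcal/mol above the reactant at its lowest located minimum, in electronic energy at B3LYP-D3(BJ)/def2-SVP in the gas phase. Between its two ends, the calculation finds a reaction energy that comes to -9.4 kcal/mol between the reactant and the product, each at its lowest located minimum, in electronic energy at B3LYP-D3(BJ)/def2-SVP in the gas phase.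

Now for the single points, starting with ωB97X-D/6-311+G(d,p). Here the step has a barrier that comes to 25.1 kcal/mol above the reactant at its lowest located minimum, in electronic energy at ωB97X-D/6-311+G(d,p)//B3LYP-D3(BJ)/def2-SVP in the gas phase. The two ends of the step come out with a reaction energy that comes to -11.9 kcal/mol between the reactant and the product, each at its lowest located minimum, in electronic energy at ωB97X-D/6-311+G(d,p)//B3LYP-D3(BJ)/def2-SVP in the gas phase. Going from B3LYP-D3(BJ)/def2-SVP to ωB97X-D/6-311+G(d,p)//B3LYP-D3(BJ)/def2-SVP, in electronic energy in the gas phase, moves the barrier, counted from the reactant at its lowest located minimum, by 0.9 kcal/mol: the two values count as about the same.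

What does ωB97X-D/def2-TZVP give for this step? The saddle point stands at a barrier that comes to 25.6 kcal/mol above the reactant at its lowest located minimum, in electronic energy at ωB97X-D/def2-TZVP//B3LYP-D3(BJ)/def2-SVP in the gas phase. For the two ends, the calculation returns a reaction energy that comes to -10.3 kcal/mol between the reactant and the product, each at its lowest located minimum, in electronic energy at ωB97X-D/def2-TZVP//B3LYP-D3(BJ)/def2-SVP in the gas phase. How far does this barrier stand from the one at the level of the geometry? Going from B3LYP-D3(BJ)/def2-SVP to ωB97X-D/def2-TZVP//B3LYP-D3(BJ)/def2-SVP, in electronic energy in the gas phase, raises the barrier, counted from the reactant at its lowest located minimum, by 1.4 kcal/mol.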